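Read from the drawing, `CC(C)[C@@:3](C)([CH3:1])[N+:7](C)(C)[O-:4]>>CC(C)[C:3](C)=[CH2:1].C[N:7](C)[OH:4]` places a formally positive N7 beside a formally negative O4, with the carbon C3 on that nitrogen and the methyl carbon C1 on C3. The step drawn here, read from left to right, is a Cope elimination. The left side holds one molecule, `CC(C)[C:3](C)([CH3:1])[N+:7](C)(C)[O-:4]`, an amine oxide. Its nitrogen N7 bears two methyl groups in addition to O4 and C3. Besides N7 and C1, the carbon C3 bears an isopropyl group and a second methyl group, and it has no hydrogen of its own. H1 is one of the three hydrogens on C1. The right side holds two molecules. One is the alkene `[CH2:1]=[C:3](C)C(C)C`, with C1 as its methylene end. The other is the hydroxylamine `C[N:7](C)[OH:4]`, which carries the former H1 on O4. N7 and O4 have no formal charge on this side. Two bonds are gone: H1-C1 and C3-N7. One bond is new: H1-O4. The C1-C3 bond rises to a double bond. C1, the atom that gives up H1, is the direct neighbour of C3, the atom that gives up N7. O4, the atom that takes up H1, is the direct neighbour of N7. The two reaction energies told here are taken between the separate, relaxed molecules of the two sides, as the product side's energy less the reactant side's; geometries, harmonic frequencies and energies are all computed at B3LYP-D3(BJ)/def2-SVP in the gas phase; the class is one in which one molecule becomes two; free energies are for ideal gases at 298.15 K, each species at 1 atm. This step has an electronic reaction energy of 0.4 kcal/mol; in free energy it stands at -17.9 kcal/mol: a correction of -18.3 kcal/mol. One molecule ends as two, so vibration has turned into free motion: the entropy term alone comes to -15.6 kcal/mol; the remaining -2.7 kcal/mol of the correction comes from zero-point energy and thermal enthalpy. Over 8,144 computed steps of every class in which one molecule becomes two (up to 24 non-hydrogen atoms), the corrections centre on a median of -15.1 kcal/mol, with four in five between -17.1 kcal/mol and -13.3 kcal/mol; so a step of no known class is estimated by its electronic reaction energy less 15.1 kcal/mol, with 2.0 kcal/mol as the margin. That margin comes from the steps counted, most of which lose a small molecule, and does not hold for every class: many steps that split a molecule take off about 18 kcal/mol. Counting this class alone, 66 steps give a median correction of -17.1 kcal/mol, four in five between -18.4 kcal/mol and -16.2 kcal/mol; this step lies inside that range. On a further step of the class the estimate of the reaction energy in free energy is its electronic reaction energy less 17.1 kcal/mol, give or take 1.3 kcal/mol, that range's farthest reach from its median; the margins told here describe the correction's spread, not the reaction energy's accuracy. On this step, by the count of molecules alone, 0.4 kcal/mol less 15.1 kcal/mol gives -14.7 kcal/mol, 3.2 kcal/mol from the computed -17.9 kcal/mol: outside the count's margin of 2.0 kcal/mol. With the class known, 0.4 kcal/mol less 17.1 kcal/mol comes to -16.7 kcal/mol, which leaves 1.2 kcal/mol to the computed -17.9 kcal/mol, inside the class's margin of 1.3 kcal/mol; on this step the class's rule is the closer of the two.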